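In `c1cc([CH:2]=[CH2:1])cs1.FC(F)(F)[C:7](=[O:9])[O:3][OH:6]>>c1cc([C@H:2]2[CH2:1][O:6]2)cs1.FC(F)(F)[C:7]([OH:9])=[O:3]` three bonds have to be made, C1-O6, C2-O6 and H6-O9, and two have to be broken, O6-H6 and O6-O3. The alkene `[CH2:1]=[CH:2]c1ccsc1` brings C1, the terminal methylene carbon, and C2, the carbon that stands on the thiophene ring, joined by a double bond. The peroxy acid `[O:9]=[C:7]([O:3][OH:6])C(F)(F)F` brings atoms linked in the order H6, O6, O3, C7, O9, with O9 doubly bonded to C7 and a trifluoromethyl group on C7. O6 is the atom that changes partners: it starts bonded to O3 and H6 and ends bonded to C1 and C2. The reaction is drawn as one step, so both of its old bonds are lost and both of its new bonds form in the same step. C1-C2 drops to a single bond, and C1, C2 and O6 close the three-membered ring of `c1cc([C@H:2]2[CH2:1][O:6]2)cs1`. C2 there carries the thiophene ring, a hydrogen, C1 and O6, and the drawing gives it one defined configuration. O3, once parted from O6, is left with C7 alone, and O3-C7 rises to a double bond. C7-O9 drops to a single bond and H6-O9 forms. The two oxygens on C7 thereby exchange roles: in `[O:3]=[C:7]([OH:9])C(F)(F)F` O3 is the carbonyl oxygen and O9 the hydroxyl oxygen. H6 starts at one end of the four-atom chain O6, O3, C7, O9 and ends at the other. The thiophene ring on C2 and the trifluoromethyl group on C7 pass through unchanged as drawn. How high is the barrier for this one step?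

No structure was relaxed in a solvent: each number there rests on single points at the gas-phase geometries and is set against the gas phase; energies are electronic, at B3LYP-D3(BJ)/def2-SVP, the barrier counted from the complex of the two partners; 0.5 kcal/mol or less counts as about the same. The calculation finds a barrier of 16.3 kcal/mol in the gas phase for the step that brings O6 onto C1 and C2. In acetonitrile the conductor-like model lowers the barrier by 3.7 kcal/mol and SMD lowers it by 2.9 kcal/mol. In toluene the conductor-like model lowers the barrier by 1.9 kcal/mol and SMD lowers it by 1.4 kcal/mol. Acetonitrile leaves the barrier 1.8 kcal/mol below where toluene leaves it, both in the conductor-like model. The charges are IAO charges. The named atoms are C1 and C2 of the vinyl group and O3, O6, O9, C7 and H6 of the peroxy acid group, and at them C1-O6, C2-O6 and H6-O9 form, O6-H6 and O6-O3 break, C1-C2 and C7-O9 drop to single bonds and O3-C7 rises to a double bond. The named atoms bear about as much charge, whatever its sign, at the transition state as at the reactant end of the path. Of every 100 steps computed alike whose named atoms bear about as much charge, signs aside, at the transition state, acetonitrile in the conductor-like model lowers the barrier in 47, leaves it about the same in 35 and raises it in 18: this step is one of the 47 with the lower barrier; in SMD acetonitrile lowers this step's barrier.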